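Notes on one step, as drawn: `COC(=O)O[C:9]1=[CH:4][CH:6]=[CH:1][C@@H:8]1[SiH:5](C)C>>COC(=O)O[C:9]1=[CH:8][C@@H:1]([SiH:5](C)C)[CH:6]=[CH:4]1`. The forecaster thought straight away of silicon as an excellent group to migrate.

Read the drawing before anything else. The ring has five members. Si5 sits on C8, the one saturated ring carbon, and carries two methyl groups and one hydrogen. The methyl carbonate group hangs through its oxygen on C9, and C1 is the other ring neighbour of C8. On the right of the arrow, Si5 sits on C1. So Si5-C8 breaks and Si5-C1 forms. C8-C9 and C6-C4 each rise to a double bond, while C1-C6 and C4-C9 each drop to a single bond. Nothing changes at the carbonate or at the methyl groups as drawn.

The step drawn here, read from left to right, is a [1,5]-sigmatropic shift of a silyl group around a cyclopentadiene ring.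

The forecaster expected silicon to bridge C8 and C1 on one face of the ring. The forecaster reasoned that low electronegativity and diffuse bonding orbitals would allow a three-center, two-electron contact with both carbons at once. The barrier should then sit below those of the analogous hydrogen or carbon shifts. The forecaster judged that the carbonate on C9 would act only through mild donation into the ring and that the barrier would stay close to that of the parent system. The methyl groups on silicon were expected to be spectators. The step should be close to thermoneutral, so the two silicon-carbon contacts should be symmetric. The forecaster concluded that the breaking and forming bonds would be equal in length and both stretched beyond a normal single bond. It concluded that the transition state would be central. It guessed one length for both contacts and one figure for the barrier.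

Three questions to carry forward, then: how long are the two contacts at the saddle point, how high is the climb, and where does the saddle point sit on the path?

Geometry comes first. The optimised saddle point has a single imaginary frequency of 329i cm-1, and the path has a single stage. On the departure side, the calculation starts from Si5-C8 at 1.93 Å at the reactant end of the path and arrives at Si5-C8 at 2.17 Å at the transition state. The forecast of 2.17 Å for Si5-C8 was exactly right, which counts as a hit. On the arrival side, the saddle point has Si5-C1 at 2.23 Å, and the path ends with Si5-C1 at 1.94 Å at the product end of the path. The blind forecast of 2.17 Å for Si5-C1 at the transition state was 0.06 Å too short, which counts as a hit. Setting the two contacts next to each other, Si5-C8 at the transition state, 2.17 Å, is shorter than Si5-C1, 2.23 Å. In the motion across the saddle, of the stretching of the two forming and breaking bonds in the imaginary mode, Si5-C1 makes up 53%.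

Now the energies. Barriers are counted from the minimum at the reactant end of the path; unless something else is named they are given in electronic energy, in the gas phase, at ωB97M-V/def2-TZVP//B3LYP-D3(BJ)/def2-SVP. For the step as a whole the calculation has a -0.1 kcal/mol reaction energy in electronic energy between the minima at the two ends of the path at ωB97M-V/def2-TZVP//B3LYP-D3(BJ)/def2-SVP in the gas phase. The climb between the two ends comes out as a 13.5 kcal/mol barrier in electronic energy above the minimum at the reactant end of the path at ωB97M-V/def2-TZVP//B3LYP-D3(BJ)/def2-SVP in the gas phase. The blind forecast of 15.0 kcal/mol for the barrier in electronic energy above the minimum at the reactant end of the path at ωB97M-V/def2-TZVP//B3LYP-D3(BJ)/def2-SVP in the gas phase was 1.5 kcal/mol too high, which counts as a hit.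

Next, the electronic side of the saddle point, for which a convention is needed: the bond orders are of Wiberg's kind, in the IAO basis and the charges are IAO charges, at B3LYP-D3(BJ)/def2-SVP. Charges come in pairs here, reactant end beside saddle point. At the migrating silicon the pair is a charge of 0.97 e on Si5 at the reactant end of the path and a charge of 1.00 e on Si5 at the transition state. At the departure carbon the pair is a charge of -0.39 e on C8 at the reactant end of the path and a charge of -0.29 e on C8 at the transition state. At the arrival carbon the pair is a charge of -0.16 e on C1 at the reactant end of the path and a charge of -0.23 e on C1 at the transition state.

Around the ring, the two bonds heading for double-bond order stand at C8-C9 with a bond order of 1.30 and C6-C4 with a bond order of 1.41. The two heading for single-bond order stand at C1-C6 with a bond order of 1.39 and C4-C9 with a bond order of 1.42. At silicon the saddle point has Si5-C1 with a bond order of 0.36 and Si5-C8 with a bond order of 0.41.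

How far have the two silicon contacts come? Si5-C1 stands at 45% of its change in bond order, and Si5-C8 stands at 49% of its change in bond order. On average the two forming and breaking bonds stand at 47% of their change in bond order. The calculation also carries a synchronicity of 0.96 at the transition state. Along the path Si5-C8 and Si5-C1 change together.

That leaves the place of the saddle point on the path. The blind forecast that the transition state would be central holds: the saddle point is central.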